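What happens, bond by bond, in `CC[C:8](=[O:3])[CH-:6][N+:4]#[C:5]c1c(F)c(F)c(F)c(F)c1F>>CC[c:8]1[o:3][c:5](-c2c(F)c(F)c(F)c(F)c2F)[n:4][cH:6]1`, and how high is the barrier of this step?

C5-O3 has to be made: O3 begins as the carbonyl oxygen on C8, C5 begins on N4, and the new bond joins the two. No bond breaks. C5-N4 is drawn triple on the left and stands as a ring bond on the right. C8-O3 is drawn double on the left and also stands as a ring bond on the right, as does C6-C8, which is drawn single on the left. C5 carries the pentafluorophenyl ring, C8 the ethyl group and C6 one hydrogen. The drawing places a formal negative charge on C6 and a formal positive charge on N4. The ring of the product has five members. The step drawn here, read from left to right, is a ring closure of a C-acyl nitrile ylide to an oxazole.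

For what comes next, charges are IAO charges and bond orders are Wiberg bond orders in the IAO basis, at B3LYP-D3(BJ)/def2-SVP. How long is the new bond at the saddle point, and how far has it come? What has happened meanwhile to the redrawn bonds of the ring? The optimised saddle point has C5-O3 at 2.37 Å at the transition state, while the product has C5-O3 at 1.36 Å at the product end of the path. In terms of bond order, C5-O3 has covered 14% of the way to its product bond order at the transition state. The computed values there are C5-O3 with a bond order of 0.21, and around the ring stand C5-N4 with a bond order of 2.01, C8-O3 with a bond order of 1.65 and C6-C8 with a bond order of 1.17. This is an early transition state.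

Which of the two atoms being joined changes its charge on the way to this point? The oxygen end of the new bond has -0.44 e on O3 at the reactant end of the path and -0.44 e on O3 at the transition state. The carbon end has 0.02 e on C5 at the reactant end of the path and 0.10 e on C5 at the transition state.

How high is the climb? Unless something else is named, barriers are counted from the minimum at the reactant end of the path and given in free energy (low modes after Grimme, 1 M), in the gas phase, at PBE0-D3(BJ)/def2-SVP//B3LYP-D3(BJ)/def2-SVP. For this step the calculation arrives at a 3.1 kcal/mol barrier in free energy (low modes after Grimme, 1 M) above the minimum at the reactant end of the path at PBE0-D3(BJ)/def2-SVP//B3LYP-D3(BJ)/def2-SVP in the gas phase. What does a surrounding continuum do to the barrier? The barrier, counted from the reactant at its lowest located minimum, rises by 1.9 kcal/mol on the way from the gas phase into the SMD (solvation model based on density) continuum model of acetonitrile, at B3LYP-D3(BJ)/def2-SVP, in electronic energy. Where does the step end? The path finishes with a -41.5 kcal/mol reaction energy in free energy (low modes after Grimme, 1 M) between the minima at the two ends of the path at PBE0-D3(BJ)/def2-SVP//B3LYP-D3(BJ)/def2-SVP in the gas phase.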